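`C[S@+:1]([CH2:9][CH:4]=[CH2:3])[CH-:2]Cc1ccccc1`

Start with S1 in `[CH2:3]=[CH:4][CH2:9][S@@+:1](C)[CH-:2]Cc1ccccc1`. It carries a positive charge and three carbon groups: a methyl group, the allyl chain through C9, and C2. Right next to it, C2 bears the negative charge and a benzyl group. The allyl chain runs C9, C4, C3, and its double bond lies between C4 and C3.

What does the drawing ask of these atoms? `C[S@+:1]([CH2:9][CH:4]=[CH2:3])[CH-:2]Cc1ccccc1>>C[S:1][C@@H:2](Cc1ccccc1)[CH2:3][CH:4]=[CH2:9]`

Read the two sides against each other. C3-C2 forms and C9-S1 breaks. C4-C9 rises to a double bond and C3-C4 drops to a single bond. The formal charges are gone on the right, where S1 is a neutral sulfide sulfur. The step drawn here, read from left to right, is a [2,3]-sigmatropic rearrangement of an allylic sulfonium or ammonium ylide. At the transition state the reacting atoms S1, C2, C3, C4 and C9 form a ring of five atoms.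

What would you expect from the structures alone? The forecaster reasoned that the allyl group should reach the carbanion easily in that ring. It reasoned that the bare carbanion at C2 should be a strong nucleophile. The forecaster assumed that the C9-S1 bond would be long and weak. The forecaster concluded that the climb should be easy. The forecaster argued that the charge separation in the reactant should be costly. It reasoned that a strong carbon-carbon bond would replace a weak carbon-sulfur bond. The forecaster concluded that the reaction energy should be strongly negative.

Now you need a convention: unless the sentence names something else, read every energy as electronic energy at ωB97M-V/def2-TZVP on geometries from B3LYP-D3(BJ)/def2-SVP in the gas phase and every barrier as measured from the reactant at its lowest located minimum.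

So how high is the saddle point? The calculation finds an 8.6 kcal/mol barrier at ωB97M-V/def2-TZVP//B3LYP-D3(BJ)/def2-SVP in the gas phase, in electronic energy, above the reactant at its lowest located minimum. The blind forecast of 12.0 kcal/mol for the barrier in electronic energy above the reactant at its lowest located minimum at ωB97M-V/def2-TZVP//B3LYP-D3(BJ)/def2-SVP in the gas phase turned out 3.4 kcal/mol too high.

That is only one way of quoting the same saddle point. Zero-point energy is the vibrational energy that a molecule keeps even at absolute zero. Bring it in and you read an 8.1 kcal/mol barrier at ωB97M-V/def2-TZVP//B3LYP-D3(BJ)/def2-SVP in the gas phase, in electronic energy with zero-point energy, above the reactant at its lowest located minimum.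

What about enthalpy? Here you have a 7.7 kcal/mol barrier at ωB97M-V/def2-TZVP//B3LYP-D3(BJ)/def2-SVP in the gas phase, in enthalpy, above the reactant at its lowest located minimum.

And free energy? The harmonic treatment brings an 8.1 kcal/mol barrier at ωB97M-V/def2-TZVP//B3LYP-D3(BJ)/def2-SVP in the gas phase, in free energy (harmonic, 1 atm), above the reactant at its lowest located minimum. Treat the low modes after Grimme and you arrive at an 8.2 kcal/mol barrier at ωB97M-V/def2-TZVP//B3LYP-D3(BJ)/def2-SVP in the gas phase, in free energy (low modes after Grimme, 1 atm), above the reactant at its lowest located minimum.

Now switch the standard state. The harmonic treatment then has an 8.1 kcal/mol barrier at ωB97M-V/def2-TZVP//B3LYP-D3(BJ)/def2-SVP in the gas phase, in free energy (harmonic, 1 M), above the reactant at its lowest located minimum. With the Grimme treatment you get an 8.2 kcal/mol barrier at ωB97M-V/def2-TZVP//B3LYP-D3(BJ)/def2-SVP in the gas phase, in free energy (low modes after Grimme, 1 M), above the reactant at its lowest located minimum.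

Where does the step lead? The path ends at a -54.5 kcal/mol reaction energy at ωB97M-V/def2-TZVP//B3LYP-D3(BJ)/def2-SVP in the gas phase, in electronic energy, between the minima at the two ends of the path. Beside it stands a -55.3 kcal/mol reaction energy at B3LYP-D3(BJ)/def2-SVP in the gas phase, in electronic energy, between the minima at the two ends of the path. Last comes a -54.6 kcal/mol reaction energy at ωB97M-V/def2-TZVP//B3LYP-D3(BJ)/def2-SVP in the gas phase, in electronic energy, between the reactant and the product, each at its lowest located minimum. The blind forecast of -55.0 kcal/mol for the reaction energy in electronic energy between the reactant and the product, each at its lowest located minimum at ωB97M-V/def2-TZVP//B3LYP-D3(BJ)/def2-SVP in the gas phase turned out 0.4 kcal/mol too low, which counts as a hit.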